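Reactant end of the path, no bond changed yet: one neutral molecule, the formate ester `O=COCCC1CC1`. With labels on the reacting atoms, the whole step is `C1CC1[CH2:5][CH2:1][O:2][CH:8]=[O:6]>>[OH:6][CH:8]=[O:2].C1CC1[CH:5]=[CH2:1]`. The step drawn here, read from left to right, is an ester pyrolysis (syn elimination of an acid from a carboxylic or carbonic ester).

Note to self: walk along the chain atom by atom. The formyl end comes to start with. C8 carries one hydrogen, a double bond to O6 and a single bond to O2. O2 is the ester oxygen, and it links C8 to C1. C1 is a methylene carbon, bearing two hydrogens, O2 and C5. C5 is a methylene carbon too, bearing H5, a second hydrogen, C1 and the cyclopropyl group. So the ring substituent sits directly on the carbon that gives up H5, and the ester oxygen sits on the neighbouring carbon. C8 bears no carbon substituent at all, just its hydrogen.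

The cyclopropyl group is a three-membered carbon ring. It stands intact on both sides of the arrow, and none of its bonds is among those that change.

Now the other end. One molecule goes in and two come out: formic acid `O=CO` and vinylcyclopropane `C=CC1CC1`. Their labelled forms are `[OH:6][CH:8]=[O:2]` and `C1CC1[CH:5]=[CH2:1]`, and those are worth reading closely, because the two oxygens trade roles. In the acid, O2 is the carbonyl oxygen and O6 is the hydroxyl oxygen carrying the former H5.

Bond by bond, then. H5 leaves carbon for oxygen: H5-C5 breaks and the new bond H5-O6 forms. C1-O2 breaks, and that cuts the alkene fragment away from the acid fragment. So one bond forms and two break. Three further bonds change order without forming or breaking. C5-C1 rises to a double bond, which gives the vinyl group on the cyclopropane ring. O2-C8 rises to a double bond. C8-O6 drops to a single bond. C8 keeps its own hydrogen throughout, and both of its oxygens stay on it.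

At the saddle point, the reacting atoms H5, O6, C8, O2, C1 and C5 form a ring of six atoms, closed through H5 between O6 and C5.

How far a bond has come means the share that it has made of its change in Wiberg bond order between the path's two ends; energies are electronic, at B3LYP-D3(BJ)/def2-SVP, in the gas phase, counted from the minimum at the reactant end of the path. The barrier comes to 49.9 kcal/mol, the reaction energy to +10.0 kcal/mol. The saddle point has H5-O6 at 1.32 Å (bond order 0.35), H5-C5 at 1.31 Å (bond order 0.46) and C1-O2 at 2.01 Å (bond order 0.37). At the saddle point the three forming and breaking bonds have come 52% of their way on the mean; its class, 208 steps computed alike, has a median of 53%, with eight of ten from 50% to 55%: this step lies inside that span. Cut in two at their median reaction energy, +8.8 kcal/mol, these steps stand so: the less uphill half has its saddle points at a median of 52%, the other half at 53%: within a point of each other: in this class the two halves do not part; this step is of the more uphill half. Three classes, computed alike and ordered by their median reaction energies, each with that median and, behind it, the median of how far the bonds have come at its saddle points: 55 steps of the kind a 1,3-dipolar cycloaddition of a nitrile sulfide to a nitrile: -51.7 kcal/mol, 20%; 62 steps of the kind a 1,3-dipolar cycloaddition of a nitrone to an imine: -12.4 kcal/mol, 44%; this step's own class, 208 steps: +8.8 kcal/mol, 53%. A next step of this step's class has 3 points to allow for around the class's median: eight of ten or more of its steps keep within that.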